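`C1CC1[N+:6](=[CH2:8])[O-:7].FC(F)(F)[C:4]1=[CH:9]CCC1`

What sits on the reacting atoms? On the dipole, N6 carries a cyclopropyl group and a formal positive charge, O7 carries a formal negative charge, and C8 is a bare methylene end. On the alkene, C4 bears the trifluoromethyl group, while C9 holds a single hydrogen, and both carbons belong to a five-membered ring. The reaction as drawn is `C1CC1[N+:6](=[CH2:8])[O-:7].FC(F)(F)[C:4]1=[CH:9]CCC1>>FC(F)(F)[C@@:4]12CCC[C@@H:9]1[O:7][N:6](C1CC1)[CH2:8]2`.

The step drawn here, read from left to right, is a 1,3-dipolar cycloaddition of a nitrone to an alkene. The group on the reacting carbon of the ring sits under the dipole's middle atom, and the ring that holds the reacting double bond points away from that atom.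

Which bonds have to change? C8-C4 forms and O7-C9 forms. C8-N6 drops to a single bond, and C4-C9 drops to a single bond. The product holds a new five-membered ring in which O7 and N6 are neighbours. What has to be known next is the height of the climb and the energy at its end.

How high should the barrier be, judged from the structures alone? The forecaster reasoned by analogy with nitrone additions to moderately activated alkenes. It expected the quaternary centre formed at C4 to nudge the barrier up a little. And what should the step give back? The forecaster reasoned that two new sigma bonds replace a pi bond and the formal double bond of the nitrone. It expected an exothermic step, and it expected relief in the cyclopentene ring to add to that.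

Which energy, though, and counted from where? What follows is electronic energy at ωB97M-V/def2-TZVP on geometries from B3LYP-D3(BJ)/def2-SVP in the gas phase, with each barrier counted from the separated molecules, wherever nothing else is named. The calculation gives an 8.1 kcal/mol barrier at ωB97M-V/def2-TZVP//B3LYP-D3(BJ)/def2-SVP in the gas phase, in electronic energy, above the separated molecules. On the height of the pass, the blind forecast of 14.0 kcal/mol for the barrier in electronic energy above the separated molecules at ωB97M-V/def2-TZVP//B3LYP-D3(BJ)/def2-SVP in the gas phase lies 5.9 kcal/mol over the calculated value.

How far does that number depend on the method? The barrier in electronic energy above the separated molecules in the gas phase, always with the saddle point and the minima on both sides as optimised at B3LYP-D3(BJ)/def2-SVP, comes to 2.5 kcal/mol at B3LYP-D3(BJ)/def2-SVP, 9.3 kcal/mol at B3LYP-D3(BJ)/def2-TZVP, 6.5 kcal/mol at M06-2X/6-311+G(d,p), 10.9 kcal/mol at ωB97X-D/def2-TZVP and 8.1 kcal/mol at ωB97M-V/def2-TZVP. A sceptic then asks what each departure from the geometry's own level is worth. Going from B3LYP-D3(BJ)/def2-SVP to B3LYP-D3(BJ)/def2-TZVP//B3LYP-D3(BJ)/def2-SVP, in electronic energy in the gas phase, raises the barrier, counted from the separated molecules, by 6.8 kcal/mol. Next, going from B3LYP-D3(BJ)/def2-SVP to M06-2X/6-311+G(d,p)//B3LYP-D3(BJ)/def2-SVP, in electronic energy in the gas phase, raises the barrier, counted from the separated molecules, by 4.0 kcal/mol. Finally, going from B3LYP-D3(BJ)/def2-SVP to ωB97X-D/def2-TZVP//B3LYP-D3(BJ)/def2-SVP, in electronic energy in the gas phase, raises the barrier, counted from the separated molecules, by 8.4 kcal/mol.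

One question remains on the barrier: what does a surrounding medium do to it? At B3LYP-D3(BJ)/def2-SVP, in electronic energy, a conductor-like polarizable continuum model of acetonitrile in place of the gas phase raises the barrier, counted from the separated molecules, by 3.0 kcal/mol, and at B3LYP-D3(BJ)/def2-SVP, in electronic energy, the SMD (solvation model based on density) continuum model of acetonitrile in place of the gas phase raises the barrier, counted from the separated molecules, by 2.5 kcal/mol. For the other solvent, at B3LYP-D3(BJ)/def2-SVP, in electronic energy, a conductor-like polarizable continuum model of toluene in place of the gas phase raises the barrier, counted from the separated molecules, by 1.6 kcal/mol, and at B3LYP-D3(BJ)/def2-SVP, in electronic energy, the SMD (solvation model based on density) continuum model of toluene in place of the gas phase raises the barrier, counted from the separated molecules, by 2.1 kcal/mol.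

Where does the step lead? The calculation finds a -39.6 kcal/mol reaction energy at ωB97M-V/def2-TZVP//B3LYP-D3(BJ)/def2-SVP in the gas phase, in electronic energy, between the separate, relaxed molecules of the two sides. The blind forecast of -33.0 kcal/mol for the reaction energy in electronic energy between the separate, relaxed molecules of the two sides at ωB97M-V/def2-TZVP//B3LYP-D3(BJ)/def2-SVP in the gas phase lies 6.6 kcal/mol over the calculated value. The step has a -27.8 kcal/mol reaction energy at ωB97M-V/def2-TZVP//B3LYP-D3(BJ)/def2-SVP in the gas phase, in electronic energy, between the minima at the two ends of the path. The same path has a -21.6 kcal/mol reaction energy at B3LYP-D3(BJ)/def2-SVP in the gas phase, in electronic energy, between the minima at the two ends of the path.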